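The question is how high the barrier of the step `C=C/C=C/[c:6]1o[cH:9][cH:2][cH:5]1.CC(=O)OC[CH:3]=[O:1]>>C=C/C=C/[C@@:6]12O[C@@H:9]([CH:2]=[CH:5]1)[O:1][C@H:3]2COC(C)=O` is, and how that number depends on the kind of energy and on the zero of the count.

In the furan ring, C6 carries the dienyl chain and is bonded to the ring oxygen and to C5. C9 is the other carbon bonded to the ring oxygen, and it carries only a hydrogen. In the second molecule, C3 and O1 make up the aldehyde group, and C3 carries the acetoxymethyl group. Two bonds form: C6-C3 and C9-O1. C3-O1 drops to a single bond, as do C6-C5 and C2-C9, while C5-C2 rises to a double bond. The reacting atoms form a ring of six atoms at the transition state, which is endo.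

The step drawn here, read from left to right, is a hetero-Diels-Alder reaction of a diene with a heterodienophile.

The forecaster reasoned that the furan ring would give up its ring stabilisation. It reasoned that the aldehyde carbonyl would be a sluggish partner with a strong pi bond. The forecaster expected the dienyl chain to lose its conjugation with the ring at C6, which would penalise transition state and product alike. The forecaster concluded that the barrier above the separated molecules should carry these costs, and that the product should lie below those molecules.

Now to the energies: unless something else is named, an energy here is an electronic energy at ωB97M-V/def2-TZVP on geometries from B3LYP-D3(BJ)/def2-SVP in the gas phase and a barrier is counted from the separated molecules. The calculation gives a 22.7 kcal/mol barrier in electronic energy above the separated molecules at ωB97M-V/def2-TZVP//B3LYP-D3(BJ)/def2-SVP in the gas phase. The blind forecast of 31.0 kcal/mol for the barrier in electronic energy above the separated molecules at ωB97M-V/def2-TZVP//B3LYP-D3(BJ)/def2-SVP in the gas phase lies 8.3 kcal/mol over the calculated value.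

The kinds of energy can now be taken in turn. Zero-point energy brings a 24.5 kcal/mol barrier in electronic energy with zero-point energy above the separated molecules at ωB97M-V/def2-TZVP//B3LYP-D3(BJ)/def2-SVP in the gas phase. Enthalpy gives a 23.7 kcal/mol barrier in enthalpy above the separated molecules at ωB97M-V/def2-TZVP//B3LYP-D3(BJ)/def2-SVP in the gas phase. Free energy comes next, with a 38.5 kcal/mol barrier in free energy (harmonic, 1 atm) above the separated molecules at ωB97M-V/def2-TZVP//B3LYP-D3(BJ)/def2-SVP in the gas phase. The treatment of low modes after Grimme leads to a 39.2 kcal/mol barrier in free energy (low modes after Grimme, 1 atm) above the separated molecules at ωB97M-V/def2-TZVP//B3LYP-D3(BJ)/def2-SVP in the gas phase.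

The standard state for a free energy of dissolved molecules is a concentration of unit molarity for every species. This standard state brings a 36.6 kcal/mol barrier in free energy (harmonic, 1 M) above the separated molecules at ωB97M-V/def2-TZVP//B3LYP-D3(BJ)/def2-SVP in the gas phase. With the low modes after Grimme, the step has a 37.3 kcal/mol barrier in free energy (low modes after Grimme, 1 M) above the separated molecules at ωB97M-V/def2-TZVP//B3LYP-D3(BJ)/def2-SVP in the gas phase.

The count can also start from the complex that the two partners form. From that zero the saddle point stands at a 29.1 kcal/mol barrier in electronic energy above the complex of the two partners at ωB97M-V/def2-TZVP//B3LYP-D3(BJ)/def2-SVP in the gas phase. The same zero carries a 33.0 kcal/mol barrier in free energy (harmonic, 1 M) above the complex of the two partners at ωB97M-V/def2-TZVP//B3LYP-D3(BJ)/def2-SVP in the gas phase.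

Where the step leads comes last. The path has a reaction energy of 9.2 kcal/mol in electronic energy between the minima at the two ends of the path at ωB97M-V/def2-TZVP//B3LYP-D3(BJ)/def2-SVP in the gas phase. It also has a reaction energy of 17.6 kcal/mol in electronic energy between the minima at the two ends of the path at B3LYP-D3(BJ)/def2-SVP in the gas phase. The step has a reaction energy of 2.8 kcal/mol in electronic energy between the separate, relaxed molecules of the two sides at ωB97M-V/def2-TZVP//B3LYP-D3(BJ)/def2-SVP in the gas phase. The blind forecast of -5.0 kcal/mol for the reaction energy in electronic energy between the separate, relaxed molecules of the two sides at ωB97M-V/def2-TZVP//B3LYP-D3(BJ)/def2-SVP in the gas phase lies 7.8 kcal/mol under the calculated value.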